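`CC(C)(NN)[C:4](C)=[O:9].[H][H]`

The ring of atoms in which the bonds change holds four atoms at the saddle point, C4, O9, Ha and Hb, in the step `CC(C)(NN)[C:4](C)=[O:9].[H][H]>>CC(C)(NN)[CH:4](C)[OH:9]`. The steps classed with this one are steps that start from two molecules, taken from a public data set and computed anew; they share one pattern of bonds with it: a carbon-hydrogen bond forms, a hydrogen-oxygen bond forms, a hydrogen-hydrogen bond breaks and a carbon-oxygen double bond becomes a single bond. The sorting looks at the changing bonds and at which of them share an atom, at nothing beyond in the molecules; the members hold up to 9 non-hydrogen atoms.

The ketone `C[C:4](=[O:9])C(C)(C)NN` carries its carbonyl group at C4 and O9, with O9 bonded to C4 alone. At C4 the drawing places a methyl group and a carbon that bears two methyl groups and a hydrazinyl group, so the carbonyl carbon has no hydrogen of its own. The other reactant, `[H][H]`, is molecular hydrogen, with Ha and Hb bonded to each other and to nothing else. Four bonds change between these named atoms: Ha-Hb breaks, C4-Hb forms, O9-Ha forms, and C4-O9 drops to a single bond. The product `C[CH:4]([OH:9])C(C)(C)NN` is a secondary alcohol: C4 now bears Hb and a hydroxyl oxygen, and O9 bears Ha. The four different groups on C4 make it a stereocentre, and the drawing assigns it no configuration.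

One level throughout, B3LYP-D3(BJ)/def2-SVP, geometries and harmonic frequencies included; 298.15 K, ideal gases at 1 atm each; in this class two molecules meet at the saddle point; each barrier is taken from the separated molecules. To reach a free energy of activation the electronic barrier is corrected for zero-point energy, for thermal enthalpy and, through minus the temperature times its change, for entropy. This step's barrier: 66.0 kcal/mol in electronic energy, 76.4 kcal/mol in free energy; the correction is +10.4 kcal/mol. Taken alone the entropy term amounts to +9.5 kcal/mol; joining two freely moving molecules into one unit at the saddle point trades translation and rotation for vibration. The class is counted over 44 steps: their median correction is +8.9 kcal/mol, and four in five of them fall between +8.0 kcal/mol and +10.2 kcal/mol; the step told here lies over that range. With only the electronic barrier of a further step in hand: add 8.9 kcal/mol, keep 1.3 kcal/mol as margin; at least four of five counted steps lay inside. 66.0 kcal/mol plus 8.9 kcal/mol makes 74.9 kcal/mol; computed: 76.4 kcal/mol; the gap, 1.5 kcal/mol, lies outside the margin.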